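As drawn, the step reads `COC[N:8]=[N+:2]=[N-:9].COCC[C:5]#[CH:7]>>COCC[c:5]1[n:8](COC)[n:2][n:9][cH:7]1`. On the azide side, a methoxymethyl group sits on N8, while N9, at the other end of the chain of three nitrogens, carries no substituent. N2, between them, bears the formal positive charge, and N9 bears the formal negative one. On the alkyne side, C5 carries a methoxyethyl chain and C7 a hydrogen. Two bonds form, N8-C5 and N9-C7, and they close a five-membered ring in the product, where the methoxymethyl group on N8 stands next to the methoxyethyl chain on C5. As drawn, from left to right, this step is a 1,3-dipolar cycloaddition of an azide to an alkyne.

The saddle point and the minima on both sides were optimised at B3LYP-D3(BJ)/def2-SVP, and in the optimised saddle point the reacting atoms form a ring of five atoms. Every other level discussed below is a single point on those structures. Two questions are open. How high is the barrier at the geometry's own level, and what reaction energy goes with it? How far do these two numbers differ from one level to the next? The setting, unless another is named: electronic energy, B3LYP-D3(BJ)/def2-SVP, the gas phase, with a barrier measured from the complex of the two partners. The step has a 21.4 kcal/mol barrier above the complex of the two partners, in electronic energy at B3LYP-D3(BJ)/def2-SVP in the gas phase. Between its two ends the calculation finds a reaction energy of -63.7 kcal/mol between the minima at the two ends of the path, in electronic energy at B3LYP-D3(BJ)/def2-SVP in the gas phase.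

The next level to take is B3LYP-D3(BJ)/6-31G(d), whose name differs from the geometry's own in the basis set alone. On the same structures the step has a 19.8 kcal/mol barrier above the complex of the two partners, in electronic energy at B3LYP-D3(BJ)/6-31G(d)//B3LYP-D3(BJ)/def2-SVP in the gas phase. Its two ends are separated by a reaction energy of -65.7 kcal/mol between the minima at the two ends of the path, in electronic energy at B3LYP-D3(BJ)/6-31G(d)//B3LYP-D3(BJ)/def2-SVP in the gas phase. Set against B3LYP-D3(BJ)/def2-SVP, B3LYP-D3(BJ)/6-31G(d)//B3LYP-D3(BJ)/def2-SVP lowers the barrier, counted from the complex of the two partners, by 1.6 kcal/mol; both barriers are in electronic energy in the gas phase.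

Two levels remain, each with a functional of its own and both with one common basis set. The first of these assigns the step a 27.1 kcal/mol barrier above the complex of the two partners, in electronic energy at M06-2X/def2-TZVP//B3LYP-D3(BJ)/def2-SVP in the gas phase. For the whole step it yields a reaction energy of -63.2 kcal/mol between the minima at the two ends of the path, in electronic energy at M06-2X/def2-TZVP//B3LYP-D3(BJ)/def2-SVP in the gas phase. Set against B3LYP-D3(BJ)/def2-SVP, M06-2X/def2-TZVP//B3LYP-D3(BJ)/def2-SVP raises the barrier, counted from the complex of the two partners, by 5.7 kcal/mol; both barriers are in electronic energy in the gas phase. The second assigns the step a 26.6 kcal/mol barrier above the complex of the two partners, in electronic energy at ωB97X-D/def2-TZVP//B3LYP-D3(BJ)/def2-SVP in the gas phase. For the whole step it yields a reaction energy of -65.9 kcal/mol between the minima at the two ends of the path, in electronic energy at ωB97X-D/def2-TZVP//B3LYP-D3(BJ)/def2-SVP in the gas phase. Set against B3LYP-D3(BJ)/def2-SVP, ωB97X-D/def2-TZVP//B3LYP-D3(BJ)/def2-SVP raises the barrier, counted from the complex of the two partners, by 5.2 kcal/mol; both barriers are in electronic energy in the gas phase.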